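I start with what is drawn. The first molecule is `Cl[C:1]1=[CH:5][CH:2]=[CH:6]C1`. It is a ring of five carbons. Chlorine sits on C1. C5, C2 and C6 each carry one hydrogen. A methylene carbon closes the ring between C6 and C1. The double bonds are C1-C5 and C2-C6, so C1 and C6 are the two ends of a diene. The second molecule is `C1COC([CH:8]=[O:9])O1`. Its reacting part is the aldehyde group, with C8 double-bonded to O9. C8 also carries a ring of five atoms with two oxygens. I call that the acetal ring.

Now the fork. Each end of the diene must bond to one end of the carbonyl. There are two ways to pair them. The meta pairing joins C6 to C8 and C1 to O9: `Cl[C:1]1=[CH:5][CH:2]=[CH:6]C1.C1COC([CH:8]=[O:9])O1>>Cl[C@@:1]12C[C@@H:6]([CH:2]=[CH:5]1)[C@H:8](C1OCCO1)[O:9]2`. The ortho pairing joins C1 to C8 and C6 to O9: `Cl[C:1]1=[CH:5][CH:2]=[CH:6]C1.C1COC([CH:8]=[O:9])O1>>Cl[C@:1]12C[C@H:6]([CH:2]=[CH:5]1)[O:9][C@@H:8]2C1OCCO1`. Each pairing can go exo or endo. That gives four paths: exo meta, endo ortho, exo ortho and endo meta. On every path two bonds form. In the drawn products C2-C5 rises to a double bond, and C1-C5, C2-C6 and C8-O9 drop to single bonds.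

What could one foresee from the structures alone? A forecaster with only these drawings would start from the chlorine. The forecaster reasoned that its lone pairs would push electron density to the far terminus, C6. It reasoned that C6 would then seek C8, the electron-poor end of the carbonyl. The forecaster argued that the meta pairing would keep the acetal ring away from the chlorinated carbon. The forecaster argued that oxygen and chlorine on one carbon would stabilise each other. The forecaster expected that the meta paths would lie below the ortho paths. The forecaster reasoned that the acetal ring would be attracted to the diene in the endo approach. The forecaster thought that the exo approach would turn that ring toward the methylene bridge. The forecaster expected that endo would lie below exo within each pairing, and that the gap between the pairings would exceed the gap between endo and exo. The forecaster expected that the barriers would rise in the order endo meta, exo meta, endo ortho, exo ortho.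

Unless something else is named, barriers are counted from the separated molecules and given in electronic energy, in the gas phase, at ωB97M-V/def2-TZVP//B3LYP-D3(BJ)/def2-SVP. The blind forecast that the barriers would rise in the order the endo meta path, the exo meta path, the endo ortho path and the exo ortho path holds as far as the calculation tells them apart: in rising order of the barrier in electronic energy above the separated molecules at ωB97M-V/def2-TZVP//B3LYP-D3(BJ)/def2-SVP in the gas phase: the endo meta path, 13.2 kcal/mol, and the endo ortho path, 13.3 kcal/mol, and the exo meta path, 14.2 kcal/mol, about the same; the exo ortho path, 16.0 kcal/mol.

I look at the two endo paths. The barrier in electronic energy above the separated molecules at ωB97M-V/def2-TZVP//B3LYP-D3(BJ)/def2-SVP in the gas phase of the endo meta path and that of the endo ortho path lie 0.1 kcal/mol apart, which counts as about the same. The endo meta path and the endo ortho path lie too close to name a winner. Then I set the endo meta path beside the exo ortho path. The barrier in electronic energy above the separated molecules at ωB97M-V/def2-TZVP//B3LYP-D3(BJ)/def2-SVP in the gas phase of the endo meta path lies 2.8 kcal/mol below that of the exo ortho path.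

Now the transition states, one path at a time. In each, the reacting atoms form a ring of six atoms: C1, C5, C2, C6, O9 and C8. By bond order is meant the Wiberg bond order in the IAO basis, by charge the IAO charge, at B3LYP-D3(BJ)/def2-SVP. The transition state is central in all four paths.

I begin with the meta pairing, where C6-C8 and C1-O9 are the new bonds. The saddle point of the exo path shows lengths of 1.91 Å for C6-C8 and 2.21 Å for C1-O9 at the transition state of the exo meta path. At the transition state of the exo meta path, C1-O9 is less advanced than C6-C8. The saddle point of the endo path shows lengths of 1.89 Å for C6-C8 and 2.22 Å for C1-O9 at the transition state of the endo meta path. At the transition state of the endo meta path, C6-C8 is further along than C1-O9.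

In the ortho pairing the labels change: C1-C8 and C6-O9 are the new bonds. The endo path has lengths of 1.94 Å for C1-C8 and 2.15 Å for C6-O9 at the transition state of the endo ortho path. C1-C8 is further along than C6-O9 at the transition state of the endo ortho path. The exo path has lengths of 1.99 Å for C1-C8 and 2.09 Å for C6-O9 at the transition state of the exo ortho path. C1-C8 is further along than C6-O9 at the transition state of the exo ortho path.

Next I check C6, the carbon that meets C8 in one pairing and O9 in the other. The exo paths show a charge of -0.14 e on C6 at the transition state of the exo meta path and a charge of 0.01 e on C6 at the transition state of the exo ortho path. The endo paths show a charge of -0.14 e on C6 at the transition state of the endo meta path and a charge of 0.00 e on C6 at the transition state of the endo ortho path.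

One question remains: how do the four products compare? In rising order of the reaction energy in electronic energy between the separate, relaxed molecules of the two sides at ωB97M-V/def2-TZVP//B3LYP-D3(BJ)/def2-SVP in the gas phase: the exo meta path, -18.5 kcal/mol; the endo meta path, -17.4 kcal/mol, and the endo ortho path, -17.0 kcal/mol, and the exo ortho path, -16.9 kcal/mol, about the same.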